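The bonds to be broken and rewritten are named by the atom labels of the reaction as drawn: `FC(F)(F)[C:8]1=[C:2](c2ccccc2Cl)[C@@H:4]2CC[C@H:7]1[C:1]2=[O:6]>>[O+:6]#[C-:1].FC(F)(F)[C:8]1=[CH:7]CC[CH:4]=[C:2]1c1ccccc1Cl`. The step drawn here, read from left to right, is a cheletropic loss of carbon monoxide from a cyclic ketone to a diene.

The starting material is a bridged bicyclic ketone. C4 and C7 are its two bridgehead carbons, each bearing one hydrogen and each drawn as a stereocentre. Three bridges join them. The shortest is the single carbonyl carbon C1, which carries O6. The second is a pair of methylene groups. The third is the alkene pair C2 and C8, joined by a double bond, with C2 bonded to C4 and C8 bonded to C7. C2 bears an ortho-chlorophenyl group, and C8 bears a trifluoromethyl group. Counted without C1, the carbons C4, C2, C8, C7 and the two methylene carbons make a six-membered ring, and C1 spans that ring from C4 to C7. Each of the two five-membered rings of the ketone contains C1.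

Two bonds break: C4-C1 and C7-C1. Those are the only two links between C1 and the rest of the molecule, so C1 departs with O6 still attached. C1-O6 rises to a triple bond, and this pair of atoms is the carbon monoxide on the right of the arrow. No bond forms between atoms that were apart in the ketone. Within the six-membered ring, C4-C2 rises to a double bond, C8-C7 rises to a double bond, and C2-C8 drops to a single bond.

What is new in the organic product is a ring with two double bonds linked through C2-C8. C4 and C7 are now alkene carbons, each with one hydrogen, and neither is a stereocentre.

In this class one molecule passes through the saddle point; level, geometries and harmonic frequencies: B3LYP-D3(BJ)/def2-SVP; an ideal gas, 298.15 K, 1 atm; barriers count from the reactant at its lowest located minimum. The Gibbs free energy of activation is the electronic barrier plus the changes in zero-point energy and thermal enthalpy, plus the entropy term, which is minus the temperature times the change in entropy. The barrier goes from 35.4 kcal/mol in electronic energy to 31.8 kcal/mol in free energy: by -3.6 kcal/mol. One molecule keeps its translation and nearly all its rotation: the entropy term alone comes to -1.4 kcal/mol. Over 383 counted reactions of the class: a median of -3.0 kcal/mol, -3.6 kcal/mol to -2.4 kcal/mol for four in five; here it lies at the lower end of that range. For a further reaction of the class: its electronic barrier less 3.0 kcal/mol, margin 0.6 kcal/mol: enough in at least four of five counted reactions. Here: 32.4 kcal/mol with the median correction, 31.8 kcal/mol by the calculation: 0.6 kcal/mol apart, inside the margin.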